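Which bonds have to be made and which broken in `COCc1cccc([C:1]#[N+:6][S-:5])c1.Br[C:3]#[CH:2]>>COCc1cccc(-[c:1]2[n:6][s:5][c:3](Br)[cH:2]2)c1`?

The step drawn here, read from left to right, is a 1,3-dipolar cycloaddition of a nitrile sulfide to an alkyne.

Two bonds have to be made: C1-C2 and S5-C3. Neither exists on the left, and both are new in the product. Nothing has to be broken outright: no connection between two atoms on the left is missing on the right.

Now take the molecules one at a time. The nitrile sulfide `COCc1cccc([C:1]#[N+:6][S-:5])c1` is built on a benzene ring. A chain of three atoms hangs from that ring: C1 is attached to it, N6 is joined to C1 by a triple bond, and S5 stands at the end, bonded to N6 alone. As drawn, N6 bears a formal positive charge and S5 a formal negative charge. A methoxymethyl group sits on the benzene ring, meta to C1.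

The other reactant, `[CH:2]#[C:3]Br`, is bromoacetylene, two carbons joined by a triple bond. C3 bears the bromine and C2 bears the hydrogen.

The product, `COCc1cccc(-[c:1]2[cH:2][c:3](Br)[s:5][n:6]2)c1`, has no formal charges. Its new ring is five-membered. C1, with the benzene ring on it, is now bonded to C2, the carbon with the hydrogen. S5 is now bonded to C3, the carbon with the bromine. C1-N6 and C2-C3 are both triple on the left; on the right both are ring bonds, and neither is triple.

The comparison is of electronic energies in the gas phase; the two levels differ in how the energy is computed, not in the structures: the geometries are those of B3LYP-D3(BJ)/def2-SVP; reaction energies are differences between the separate, relaxed molecules of the two sides.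

At B3LYP-D3(BJ)/def2-SVP this step's reaction energy is -84.3 kcal/mol; at B3LYP-D3(BJ)/def2-TZVP it is -82.1 kcal/mol: a shift of +2.2 kcal/mol.

In this class, with 396 steps counted, the median shift is +3.0 kcal/mol and eight of ten fall between +1.8 kcal/mol and +4.3 kcal/mol; this step is among those counted and lies inside that span.

On a further step of the class, its reaction energy at B3LYP-D3(BJ)/def2-SVP plus 3.0 kcal/mol stands for the one at B3LYP-D3(BJ)/def2-TZVP, give or take 1.3 kcal/mol, that span's farthest reach from its median; the margin is on the shift between the two levels alone, not on how accurate either level is.

This step by the rule: -84.3 kcal/mol plus 3.0 kcal/mol comes to -81.3 kcal/mol; the calculation at B3LYP-D3(BJ)/def2-TZVP has -82.1 kcal/mol; the two values lie 0.8 kcal/mol apart, inside the margin.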